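`CC(=O)c1ccc([C:3]2=[C:1](Cl)[C:4](=[O:6])[C:2](=[O:5])[O:9]2)cc1>>CC(=O)c1ccc([C:3]([C:1](Cl)=[C:4]=[O:6])=[O:9])cc1.[C-:2]#[O+:5]`

`COC(=O)O[C:3]1=[C:1](Cl)[C:4](=[O:6])[C:2](=[O:5])[O:9]1>>COC(=O)O[C:3]([C:1](Cl)=[C:4]=[O:6])=[O:9].[C-:2]#[O+:5]`

Taken from left to right as drawn, the one reaction is a loss of carbon monoxide from a furan-2,3-dione to an alpha-oxoketene and so is the other.

The 4-acetylphenyl member and the methoxycarbonyloxy member share one core. On the left-hand side of each stands a single five-membered ring, closed through C3, C1, C4, C2 and O9, with a chlorine on C1, the carbonyl oxygen O6 on C4 and the carbonyl oxygen O5 on C2; C1 and C3 are joined by the ring double bond. On the right-hand side of each stand two molecules: an open chain, in which C3 carries O9 and is joined to C1, C1 is joined to C4 and C4 carries O6, and beside it carbon monoxide, made of C2 and O5. Reading one side against the other, two bonds are gone: O9-C2 and C2-C4. With both gone the ring is open. No two atoms are joined on the right that are unjoined on the left; what the right-hand side has new lies in its multiple bonds. O9-C3 rises to a double bond, and C4-C1 rises to a double bond. C1-C3 drops to a single bond. C2-O5 is a double bond on the left and a triple bond on the right.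

One group is changed between the members, the group on C3: the 4-acetylphenyl group, bonded to C3 through a ring carbon, or the methoxycarbonyloxy group, bonded to C3 through an oxygen. On both sides of each reaction it sits on C3, an atom whose bonds change, and next to O9 and C1.

The four numbers rest on the structures optimised at B3LYP-D3(BJ)/def2-SVP, on which the harmonic frequencies are computed at the same level; one definition serves both members: right-hand side less left-hand side, taken between the separate, relaxed molecules of the two sides; the four reaction energies are computed at B3LYP-D3(BJ)/def2-SVP for the gas phase; two reaction energies within 1.0 kcal/mol of each other are too close to call; otherwise the more negative one is named as the lower; the zero-point-corrected energy of a molecule is its electronic energy together with what its harmonic vibrations hold at absolute zero. In electronic energy the 4-acetylphenyl member shows a reaction energy of 28.8 kcal/mol, the methoxycarbonyloxy member one of 13.3 kcal/mol: a difference of 15.5 kcal/mol, and the methoxycarbonyloxy member lies lower. The 4-acetylphenyl member has a reaction energy of 24.6 kcal/mol in the zero-point-corrected energy, the methoxycarbonyloxy member one of 9.4 kcal/mol; the two differ by 15.2 kcal/mol, with the methoxycarbonyloxy member the lower. On paper, the methoxycarbonyloxy member's reaction forwards and the 4-acetylphenyl member's backwards add up to an exchange, whose energy is the methoxycarbonyloxy member's reaction energy less the 4-acetylphenyl member's. The 4-acetylphenyl member's reaction energy shifts by -4.2 kcal/mol between electronic energy and the zero-point-corrected energy; the methoxycarbonyloxy member's shifts by -3.9 kcal/mol; the difference between the two changes by 0.3 kcal/mol, from -15.5 kcal/mol to -15.2 kcal/mol. From 235 reactions of this class 341 pairs were formed and counted: signs aside, the median is 4.3 kcal/mol for a reaction energy's shift and 0.1 kcal/mol for a difference's change, and 0.2 kcal/mol bounds the change in eight pairs out of ten; a lower member is named in electronic energy in 196 pairs; in the zero-point-corrected energy that member stays lower in 193, gives way in none, and the call is too close in 3; that count includes this pair. If the pair is a new one of this class, take the difference in the zero-point-corrected energy to be its value in electronic energy: within 0.2 kcal/mol of that value eight times out of ten; the lower member stays the lower in 193 of 196 pairs that can be ranked; one reaction energy alone shifts by 4.3 kcal/mol in the median, at least double the 0.1 kcal/mol of a difference; the 0.2 kcal/mol reflects how the differences scatter, not how accurate the harmonic treatment is. Held against that rule, this pair's difference changes by 0.3 kcal/mol, outside the rule's 0.2 kcal/mol; in electronic energy as in the zero-point-corrected energy, the lower reaction energy belongs to the methoxycarbonyloxy member.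

How often such an estimate holds was counted on some computed cases of the class; for further cases it may hold less often.

B3LYP-D3(BJ)/def2-SVP puts the electronic reaction energies too high: on the same geometries ωB97M-V/def2-TZVP gives +20.1 kcal/mol for the 4-acetylphenyl member and +7.3 kcal/mol for the methoxycarbonyloxy member.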